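`C/[C:9](N)=[N:5]/O[CH:6]=[O:4]`

A methyl group and an amino group sit on C9, one hydrogen sits on C6, and an unlabelled oxygen atom links N5 to C6: `C/[C:9](N)=[N:5]/O[CH:6]=[O:4]>>C[C@:9]1(N)[O:4][C@H:6]2O[N:5]21`. This step is classed by the bonds that change in it: a carbon-nitrogen bond forms, a carbon-oxygen bond forms, a carbon-nitrogen double bond becomes a single bond and a carbon-oxygen double bond becomes a single bond; the other members are steps that start from one molecule, taken from two public data sets and computed anew, that share this pattern. For the class it counts which bonds change and which of them share an atom, nothing else in the molecule; no member has more than 8 non-hydrogen atoms.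

Which bonds join the reacting atoms in the reactant? C9 and N5 share a double bond. C6 and O4 share another, the carbonyl of a formyl group, which the unlabelled oxygen holds on N5.

What changes between these atoms? C6-N5 forms, across the unlabelled oxygen. C9-O4 forms, joining the carbonyl oxygen to the carbon that bears the methyl and amino groups. C6-O4 drops to a single bond, and C9-N5 drops to a single bond. At the saddle point the reacting atoms form a ring of four atoms.

What is new in the product, `C[C@:9]1(N)[O:4][C@H:6]2O[N:5]21`? Two rings share the C6-N5 bond: a three-membered ring of C6, N5 and the unlabelled oxygen, and a four-membered ring of C6, N5, C9 and O4. C9 now bears four single bonds, to the methyl group, the amino group, O4 and N5; C6 bears its hydrogen, O4, N5 and the unlabelled oxygen; N5 bears C6, C9 and that oxygen. C9 and C6 are drawn as stereocentres.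

Geometries from B3LYP-D3(BJ)/def2-SVP; on them electronic energies in the gas phase, barriers from the minimum at the reactant end of the path. From B3LYP/def2-SVP to B3LYP-D3(BJ)/def2-SVP this step's barrier goes from 57.1 kcal/mol to 55.9 kcal/mol: by -1.2 kcal/mol. Eight of ten of the 36 steps of its class computed alike show a move between -0.9 kcal/mol and +0.3 kcal/mol, with a median of -0.1 kcal/mol: this step lies under the lower end of that span. In the median the class hardly moves, by -0.1 kcal/mol: what matters is the allowance; the barrier at B3LYP-D3(BJ)/def2-SVP of a next step computed alike is estimated by its barrier at B3LYP/def2-SVP with the class's median added, give or take 0.8 kcal/mol: eight of ten or more of the counted steps lay inside. Two distances for this step: 1.2 kcal/mol between its barriers at B3LYP/def2-SVP and at B3LYP-D3(BJ)/def2-SVP as they stand, 1.1 kcal/mol once the median is added (57.0 kcal/mol): the latter is outside the allowance. This step is one of the 36 steps counted.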